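`[CH:4]#[N+:2][NH-:8].CN(C)C(=O)[C:6](C)=[CH2:7]`

Five atoms carry the whole change at the saddle point of this step: C4, N2 and N8 of `[CH:4]#[N+:2][NH-:8]`, and C6 and C7 of `CN(C)C(=O)[C:6](C)=[CH2:7]`. In the three-atom partner, C4 is drawn with a triple bond to the positively charged N2, and N2 is joined to N8, which bears a hydrogen and the negative charge. In the other partner, C6 bears a methyl group and the dimethylamide group, while C7 is the methylene end of the double bond. The product `CN(C)C(=O)[C@:6]1(C)[CH:4]=[N:2][NH:8][CH2:7]1` shows what has to happen. C4-C6 forms and N8-C7 forms, two new bonds that close a five-membered heterocycle. C4-N2 drops to a double bond, and C6-C7 drops to a single bond. The formal charges of the three-atom partner are gone in the product, and C6 has become a carbon with four different neighbours. In the transition state, the amide carbonyl group is s-trans to the reacting C6-C7 double bond.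

The saddle point and the minima on both sides were optimised at B3LYP-D3(BJ)/def2-SVP in the gas phase; each of the other levels is a single point on those structures. A barrier quoted for this step is therefore a barrier at a named level. How high is it, and by how much does the number differ when the level is exchanged? One convention comes before the energies: unless something else is named, an energy here is an electronic energy at B3LYP-D3(BJ)/def2-SVP in the gas phase, and a barrier is counted from the separated molecules.

The shifts are taken in order, beginning with an exchange of the basis set alone. Here, going from B3LYP-D3(BJ)/def2-SVP to B3LYP-D3(BJ)/6-31G(d)//B3LYP-D3(BJ)/def2-SVP, in electronic energy in the gas phase, moves the barrier, counted from the separated molecules, by 0.7 kcal/mol, which counts as about the same. The next level differs from that of the geometry in both parts of its name, and going from B3LYP-D3(BJ)/def2-SVP to PBE0-D3(BJ)/def2-TZVP//B3LYP-D3(BJ)/def2-SVP, in electronic energy in the gas phase, raises the barrier, counted from the separated molecules, by 1.9 kcal/mol. For the remaining level, going from B3LYP-D3(BJ)/def2-SVP to ωB97M-V/def2-TZVP//B3LYP-D3(BJ)/def2-SVP, in electronic energy in the gas phase, raises the barrier, counted from the separated molecules, by 3.4 kcal/mol.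

The barriers themselves come in the same order. According to the calculation, the barrier in electronic energy above the separated molecules in the gas phase, always with the saddle point and the minima on both sides as optimised at B3LYP-D3(BJ)/def2-SVP, comes to 4.4 kcal/mol at B3LYP-D3(BJ)/def2-SVP, 3.7 kcal/mol at B3LYP-D3(BJ)/6-31G(d), 6.3 kcal/mol at PBE0-D3(BJ)/def2-TZVP and 7.8 kcal/mol at ωB97M-V/def2-TZVP.

How much energy is set free once both new bonds are made? At the level of the geometry the result is a -60.0 kcal/mol reaction energy in electronic energy between the separate, relaxed molecules of the two sides at B3LYP-D3(BJ)/def2-SVP in the gas phase. With the other basis set the computed value is a -61.1 kcal/mol reaction energy in electronic energy between the separate, relaxed molecules of the two sides at B3LYP-D3(BJ)/6-31G(d)//B3LYP-D3(BJ)/def2-SVP in the gas phase. The third level in the sequence yields a -63.6 kcal/mol reaction energy in electronic energy between the separate, relaxed molecules of the two sides at PBE0-D3(BJ)/def2-TZVP//B3LYP-D3(BJ)/def2-SVP in the gas phase. The sequence closes with a -64.6 kcal/mol reaction energy in electronic energy between the separate, relaxed molecules of the two sides at ωB97M-V/def2-TZVP//B3LYP-D3(BJ)/def2-SVP in the gas phase.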